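Let us stand at the reactant end of the path, where no bond has started to change, and look at what you have in front of you. The whole step, with labels on the reacting atoms, runs `C[Si](C)(C)Oc1cc[c:9]([N:1]=[N+:3]=[N-:4])[n:6]c1>>C[Si](C)(C)Oc1cc[c:9]2[n:1][n:3][n:4][n:6]2c1`. The step drawn here, read from left to right, is an azide-tetrazole ring closure.

What is the molecule on the left? It is `C[Si](C)(C)Oc1cc[c:9]([N:1]=[N+:3]=[N-:4])[n:6]c1`, a pyridine ring with two groups on it. Take the ring atoms in turn. N6 is the ring nitrogen, and it carries no group of any kind. C9 is the ring carbon bonded to N6, and on C9 sits the azide group. That group is a chain of three nitrogens: N1 is attached to C9, N3 is the central atom with a formal positive charge, and N4 is the end atom with a formal negative charge. The other neighbour of C9 in the ring is a carbon bearing hydrogen, and so is the other neighbour of N6. Directly across the ring from C9 you find the second group, a trimethylsilyloxy group, which is bonded through its oxygen to the ring carbon.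

Now, what is on the right? It is `C[Si](C)(C)Oc1ccc2nnnn2c1`. This product holds a five-membered ring of four nitrogens and one carbon, fused to the six-membered ring, and the two rings share one bond. It bears no formal charges.

Which bond has to form to get there? Follow the chain out to its end: N4 is joined to N6, so a ring closes, and N6-N4 is the new bond. Does anything break? Nothing does: every bond of the reactant is still present in the drawn product. What about the bonds of the chain? In the reactant as drawn, C9-N1 is a single bond and N3-N4 a double bond. In the product as drawn, both of them are bonds of the new ring, whose atoms are C9, N1, N3, N4 and N6. The trimethylsilyloxy group stays on its ring carbon from one end of the step to the other, and none of its bonds is among those that change.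

Energies are electronic, at B3LYP-D3(BJ)/def2-SVP in the gas phase, counted from the minimum at the reactant end of the path; how far a bond has come means the share made of its change in Wiberg bond order between the path's two ends. 21.0 kcal/mol up to the saddle point, +1.2 kcal/mol from end to end of the path. The saddle point has N6-N4 at 1.97 Å (bond order 0.46). At the saddle point the forming bond has come 37% of its way; its class, 382 steps computed alike, has a median of 36%, with eight of ten from 23% to 39%: this step lies inside that span. Of these steps the half with a reaction energy of +0.9 kcal/mol or under has its saddle points at a median of 25%, the other half at 38%: in this class the bonds have come less far at the saddle points of the steps with the lower reaction energies; this step is of the half with the higher reaction energies. Over 87 classes computed alike the classes' saddle points lie at a median of 27% in the most downhill third of the classes, by their median reaction energies (-107.9 kcal/mol to -31.5 kcal/mol), of 39% in the middle third and of 51% in the third at the uphill end (-9.5 kcal/mol to +39.7 kcal/mol); this step's class, at +0.9 kcal/mol, stands in the last third; for related steps textbooks know this direction, the more downhill the earlier the saddle point, as the Hammond postulate. Eight of ten or more of the steps of this step's class keep within 13 points of its median; allow for as much on a next step of the class; less far the lower that next step's reaction energy. With the geometries unchanged, a better level, ωB97M-V/def2-TZVP, gives this step a reaction energy of -4.7 kcal/mol. In electronic energy the step is therefore downhill, not uphill. At ωB97M-V/def2-TZVP the median reaction energy for this step's class would be about -5 kcal/mol in place of +0.9 kcal/mol, so over half of the steps counted for it are downhill, not uphill.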